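`C[C@H]1[C@H](C=O)[C@@H:9]2[CH:5]=[CH:4][C@H:7]1[C:1](=O)[O:2]2>>O=[C:1]=[O:2].C[C@H]1[C@H](C=O)[CH:9]=[CH:5][CH:4]=[CH:7]1`

`C[C@@H]1[C@@H](C)[C@H:9]2[CH:5]=[CH:4][C@@H:7]1[C:1](=O)[O:2]2>>O=[C:1]=[O:2].C[C@@H]1[C@@H](C)[CH:9]=[CH:5][CH:4]=[CH:7]1`

One class holds both reactions shown: taken from left to right as drawn, either one is a retro-Diels-Alder loss of carbon dioxide from the bicyclic adduct of a 2-pyrone and an alkene.

Same in both, and worth fixing in my head: the reacting core with its labels, plus a methyl group on the ring carbon bonded to C7. On the left-hand side of either member stands one bicyclic molecule: a six-membered carbon ring with a double bond between C4 and C5, spanned by a two-atom bridge of C1 and O2 that links C7 to C9. C1 also carries a carbonyl oxygen. On the right-hand side stand two molecules: carbon dioxide, which holds C1 and O2, and a six-membered carbon ring with two double bonds. Gone on the right: C7-C1 breaks and C9-O2 breaks, so the bridge leaves the ring. New on the right: C7-C4 rises to a double bond, C5-C9 rises to a double bond, and O2-C1 rises to a double bond. C4-C5 drops to a single bond. The one changed group: the formyl member has a formyl group where the methyl member has a methyl group. On the left it stands on the ring carbon bonded to C9, so next to an atom whose bonds change. On the right it stands on that same carbon, next to C9, now one end of the double bond to C5.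

The four reaction energies are computed at B3LYP-D3(BJ)/def2-SVP for the gas phase; reactants and products keep the structures optimised at B3LYP-D3(BJ)/def2-SVP, where their harmonic frequencies are computed as well; either member's reaction energy is a difference between the separate, relaxed molecules of the two sides: right-hand side less left-hand side; lower means more negative or less positive, and a lower member is named only where the two differ by more than 1.0 kcal/mol; each free energy is that of ideal gases at 1 atm and 298.15 K; one molecule ends as two in both reactions: translation and rotation are gained at the cost of vibration, a gain of entropy that the free energy counts and the electronic energy does not.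

In electronic energy the reaction energy of the formyl member is -3.4 kcal/mol and that of the methyl member -2.0 kcal/mol; the two differ by 1.4 kcal/mol, with the formyl member the lower.

The formyl member's reaction energy in free energy amounts to -18.6 kcal/mol, the methyl member's to -16.7 kcal/mol; the formyl member's reaction energy is the lower of the two, by 1.9 kcal/mol.

Run the methyl member's reaction forwards and the formyl member's backwards, on paper: the energy of that exchange is the methyl member's reaction energy less the formyl member's.

On going from electronic energy to free energy the reaction energy of the formyl member shifts by -15.2 kcal/mol, the one of the methyl member by -14.7 kcal/mol; that takes the difference from +1.4 kcal/mol to +1.9 kcal/mol: a change of 0.5 kcal/mol.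

From 109 reactions of this class 107 pairs were formed and counted: a pair's difference changes by a median of 0.3 kcal/mol, against 15.3 kcal/mol for a reaction energy alone, both as sizes; in eight pairs out of ten the change is 0.8 kcal/mol or less; 50 pairs can be ranked in electronic energy, and in free energy the ranking is unchanged in 47, reversed in none and lost, as too close, in 3; the pairs counted for the class include this pair.

If a further pair from the class is to be judged, the difference in electronic energy serves as the estimate in free energy, to within 0.8 kcal/mol eight times out of ten; the ranking is kept in 47 of 50 ranked pairs; one reaction energy alone shifts by 15.3 kcal/mol in the median, at least double the 0.3 kcal/mol of a difference; the 0.8 kcal/mol reflects how the differences scatter, not how accurate the harmonic treatment is.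

The rule, applied to this pair, misses by 0.5 kcal/mol, within the 0.8 kcal/mol allowed; in electronic energy as in free energy, the lower reaction energy belongs to the formyl member.

How often such an estimate holds was counted on some computed cases of the class; for further cases it may hold less often.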